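`C[C:1](=[O:2])[O:4][CH2:3][CH2:5]c1cccc(Cl)c1`

Which bonds change when this ester comes apart into two molecules?

Look at a ring of six atoms, which runs H5, C5, C3, O4, C1, O2 and closes from O2 back to H5. The step as drawn is `C[C:1](=[O:2])[O:4][CH2:3][CH2:5]c1cccc(Cl)c1>>C[C:1]([OH:2])=[O:4].Clc1cccc([CH:5]=[CH2:3])c1`. The step drawn here, read from left to right, is an ester pyrolysis (syn elimination of an acid from a carboxylic or carbonic ester).

On the left stands one molecule, `C[C:1](=[O:2])[O:4][CH2:3][CH2:5]c1cccc(Cl)c1`: an acetate ester whose alcohol part is a two-carbon chain, C3 and C5, ending in a chlorophenyl ring. On the right stand two molecules. One is acetic acid, `C[C:1](=[O:4])[OH:2]`, which carries the former H5 on O2. The other is `[CH2:3]=[CH:5]c1cccc(Cl)c1`, a styrene with chlorine on its ring, and its vinyl group is made of C5 and C3.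

One bond forms, H5-O2. Two bonds break, H5-C5 and C3-O4, and the loss of C3-O4 is what parts the two products. C5-C3, a single bond in the ester, rises to a double bond. In the acid, C1-O2 drops to a single bond and O4-C1 rises to a double bond: O2, the carbonyl oxygen of the ester, is now the hydroxyl oxygen, and O4, the ester's linking oxygen, is now the carbonyl oxygen.

H5 is one of two hydrogens on C5, and C5 also bears the aryl ring, with chlorine meta to it. C3 is a methylene carbon in the ester and the terminal methylene of the styrene. A methyl group sits on C1.

In this class one molecule becomes two; both reaction energies are taken between the separate, relaxed molecules of the two sides, the reactant side's energy being taken off the product side's; the level is B3LYP-D3(BJ)/def2-SVP in the gas phase, for geometries and harmonic frequencies too. The correction of this step is -3.1 kcal/mol: its reaction energy is 19.0 kcal/mol in electronic energy and 15.9 kcal/mol with zero-point energy. The correction is a change in zero-point energy, the energy that every vibration keeps even at absolute zero: one molecule ends as two, so some vibrations have turned into free motion, and the product side holds less zero-point energy. For the 8,144 computed steps of whatever class in which one molecule becomes two, the largest with 24 non-hydrogen atoms, -3.8 kcal/mol is the median correction, and from -5.0 kcal/mol to -2.4 kcal/mol lie four in five; without a class to go by, the estimate is the electronic reaction energy less 3.8 kcal/mol, give or take 1.4 kcal/mol. The 226 steps counted for this class have their median correction at -3.0 kcal/mol, and four in five of the corrections lie between -3.5 kcal/mol and -2.4 kcal/mol; the step told here stands inside that range. On a further step of the class the estimate of the reaction energy with zero-point energy is its electronic reaction energy less 3.0 kcal/mol, give or take 0.6 kcal/mol, that range's farthest reach from its median; the two margins come from how far the corrections scatter; the error of the level itself is in neither. On this step, by the count of molecules alone, 19.0 kcal/mol less 3.8 kcal/mol gives 15.2 kcal/mol, 0.7 kcal/mol from the computed 15.9 kcal/mol: inside the count's margin of 1.4 kcal/mol. The class's rule on this step: 19.0 kcal/mol less 3.0 kcal/mol gives 16.0 kcal/mol, 0.1 kcal/mol from the computed 15.9 kcal/mol, inside the class's margin of 0.6 kcal/mol; of the two the class's rule lands nearer.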